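`C[S:8]c1ccoc1.Fc1ccc([C:1](=[O:2])[O:4][OH:6])cc1`

S8-O6 and H6-O2 have to be made, and O6-H6 and O6-O4 have to be broken, in this reaction: `C[S:8]c1ccoc1.Fc1ccc([C:1](=[O:2])[O:4][OH:6])cc1>>C[S@:8](c1ccoc1)=[O:6].Fc1ccc([C:1]([OH:2])=[O:4])cc1`. The step drawn here, read from left to right, is an oxidation of a sulfide or thiophene at sulfur by a peracid.

What does the sulfide bring? It is `C[S:8]c1ccoc1`. S8 carries two single bonds to carbon: one to a methyl group and one to a carbon of a furan, a five-membered ring with one ring oxygen. One ring carbon lies between the carbon bearing S8 and that ring oxygen. S8 has no bond to oxygen on the left of the arrow.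

What does the peracid bring? It is `[O:2]=[C:1]([O:4][OH:6])c1ccc(F)cc1`. C1 stands on a benzene ring that has fluorine at the para position. C1 bears O2 through a double bond and O4 through a single bond. O4 is joined to O6 by a single bond, and O6 bears H6. O6 is therefore the oxygen that has a bond to O4 and a bond to hydrogen, and no bond to carbon.

What becomes of sulfur? S8-O6 forms and O6-O4 breaks. In `C[S@@:8](=[O:6])c1ccoc1`, S8 bears O6 beside its methyl group and its furan ring, and the drawing gives S8 a defined configuration.

What becomes of the peracid? O6-H6 breaks and H6-O2 forms. O4-C1 rises to a double bond, and C1-O2 drops to a single bond. The new acid, `[O:4]=[C:1]([OH:2])c1ccc(F)cc1`, has O4 as its carbonyl oxygen and O2 as its hydroxyl oxygen.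

Which parts stay as drawn? The furan ring, the methyl group, the benzene ring and its fluorine all stand unchanged on the right of the arrow.

The geometries come from B3LYP-D3(BJ)/def2-SVP; the barriers, electronic energies in the gas phase, count from the separated molecules. -3.7 kcal/mol: by so much this step's barrier moves from B3LYP/def2-SVP, 7.4 kcal/mol, to B3LYP-D3(BJ)/def2-SVP, 3.7 kcal/mol. The 56 steps of its class computed alike show -3.8 kcal/mol in the median for that change, eight of ten between -5.6 kcal/mol and -3.2 kcal/mol: this step lies inside that span. The barrier at B3LYP/def2-SVP with the class's median added came within 1.8 kcal/mol of the barrier at B3LYP-D3(BJ)/def2-SVP in eight of ten or more of these steps: allow for as much on a next step of the class. For this step too the sum came within the allowance: 3.6 kcal/mol, 0.1 kcal/mol from its barrier at B3LYP-D3(BJ)/def2-SVP.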